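`CC[N+:4](=[CH2:9])[O-:6].NC(=O)[CH:7]=[CH2:2]`

Look at the two molecules on the board with nothing but the drawings in hand. The forecaster thought at once of a three-atom unit adding across an alkene to close a ring. The forecaster reasoned that both new bonds would be made in one go, though unevenly. It reasoned that the unsubstituted alkene end C2 should be the site that most readily accepts electrons, and that it should pair with the softer carbon end of the other molecule. The new carbon-carbon contact was therefore expected to be the tighter of the two at the saddle point, and the carbon-oxygen contact was expected to be the more stretched. What about the height of the climb? The forecaster argued that the electronic cost should be small, and that joining two free molecules into one should add a heavy entropic penalty on top. Where on the path would the saddle point sit? The forecaster judged that both new bonds would still be well beyond their final lengths, with the alkene carbons little bent out of shape, and it concluded that the transition state would be early.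

Now let us name things properly before you see any result. The reaction is `CC[N+:4](=[CH2:9])[O-:6].NC(=O)[CH:7]=[CH2:2]>>CC[N:4]1[CH2:9][CH2:2][C@@H:7](C(N)=O)[O:6]1`, and partner A is `[CH2:9]=[N+:4]([O-:6])CC`, which bears N4, O6 and C9, and partner B is `[CH2:2]=[CH:7]C(N)=O`, which bears C2 and C7. Read the drawing with me. C9-C2 forms and O6-C7 forms, and the ring that results in the product has five members. C9-N4 drops to a single bond, and C2-C7 drops to a single bond as well. The path treated is the endo one, with the amide carbonyl group s-cis to the reacting C2-C7 double bond, and at the saddle point the reacting atoms form a ring of five atoms.

Start with geometry. How close have the two carbon ends come? The optimised saddle point has C9-C2 measuring 2.06 Å at the transition state. The forecast of 2.20 Å for C9-C2 is 0.14 Å longer than the calculated value and counts as a hit. And the oxygen end? There the same structure shows O6-C7 measuring 2.23 Å. On this second distance, the forecast of 2.35 Å for O6-C7 is 0.12 Å longer than the calculated value and counts as a hit.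

Lengths are one ruler, and you also want to know how much bonding is in place. A word on definitions: bond orders are Wiberg bond orders in the IAO basis and charges are IAO charges, at B3LYP-D3(BJ)/def2-SVP. By that ruler, C9-C2 has covered 46% of the way to its product bond order at the transition state, while O6-C7 has covered 29% of the way to its product bond order. For the pair, the two forming bonds have made 38% of their change in bond order on average. That brings you to the position of the saddle point along the path: the blind forecast that the transition state would be early holds: the transition state is early.

You can also ask whether electrons pass between the two molecules on the way up. In the calculation, partner A has given up 0.06 e of charge at the transition state, and partner B has taken up 0.06 e of charge at the transition state.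

The energy comes at the end. You need the convention before any value means anything: barriers are counted from the separated molecules; unless something else is named they are given in free energy (low modes after Grimme, 1 M), in the gas phase, at ωB97M-V/def2-TZVP//B3LYP-D3(BJ)/def2-SVP. How high is the climb, then? Computed on those terms, the reaction has a 20.1 kcal/mol barrier in free energy (low modes after Grimme, 1 M) above the separated molecules at ωB97M-V/def2-TZVP//B3LYP-D3(BJ)/def2-SVP in the gas phase. Set against that value, the blind forecast of 27.5 kcal/mol for the barrier in free energy (low modes after Grimme, 1 M) above the separated molecules at ωB97M-V/def2-TZVP//B3LYP-D3(BJ)/def2-SVP in the gas phase lies 7.4 kcal/mol over the calculated value.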